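What can be read off the drawings, before any calculation? The two reactants are `[CH2:4]=[CH:6][C@@H:7](C[Si](C)(C)C)[O:8][C:3]#[N:9]` and `[CH2:4]=[CH:6][C@H:7]([O:8][C:3]#[N:9])c1ccc(C#N)cc1`. In each, C7 carries O8, which bears the cyano unit of C3 and N9, and C7 also carries the vinyl unit that ends in C4. For the (trimethylsilyl)methyl member the step is written `C[Si](C)(C)C[C@H:7]([CH:6]=[CH2:4])[O:8][C:3]#[N:9]>>C[Si](C)(C)C/[CH:7]=[CH:6]\[CH2:4][N:9]=[C:3]=[O:8]`, and the other member is labelled alike. N9-C4 forms and O8-C7 breaks, and the reacting atoms make a ring of six atoms at the transition state. One thing differs: the group on C7, a (trimethylsilyl)methyl group in one member and a 4-cyanophenyl group in the other. That group stands directly on a reacting atom, the carbon whose bond to O8 breaks.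

What should such a group do to the barrier? The forecaster reasoned that a group stabilising a flattening and slightly positive C7 would bring the barrier down. It expected the aryl ring to conjugate with the forming C7-C6 double bond and to spread the charge at C7. The forecaster argued that the cyano group on the ring would weaken that help but leave the overlap with the forming alkene in place. The carbon-silicon bond next to C7 should help too, but the forecaster judged that effect smaller than conjugation with a ring. The forecaster concluded that the 4-cyanophenyl member would have the lower barrier, and it guessed a size for the gap.

What follows is electronic energy at ωB97M-V/def2-TZVP on geometries from B3LYP-D3(BJ)/def2-SVP in the gas phase wherever nothing else is named, with each barrier counted from the minimum at the reactant end of the path. On the order of the two members, the blind forecast that the 4-cyanophenyl member would have the lower barrier does not hold: the barrier in electronic energy above the minimum at the reactant end of the path at ωB97M-V/def2-TZVP//B3LYP-D3(BJ)/def2-SVP in the gas phase for the (trimethylsilyl)methyl member, 15.8 kcal/mol, is lower than that for the 4-cyanophenyl member, 17.0 kcal/mol. The blind forecast of 2.0 kcal/mol for the gap by which the 4-cyanophenyl member would lie below the other, both barriers taken in electronic energy above the minimum at the reactant end of the path at ωB97M-V/def2-TZVP//B3LYP-D3(BJ)/def2-SVP in the gas phase, came out 3.2 kcal/mol too large. From one member to the other, the barrier in electronic energy above the minimum at the reactant end of the path at ωB97M-V/def2-TZVP//B3LYP-D3(BJ)/def2-SVP in the gas phase of the 4-cyanophenyl member lies 1.2 kcal/mol above that of the (trimethylsilyl)methyl member.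

What has to be known next is how each transition state is built. The charges are IAO charges and the bond orders are of Wiberg's kind, in the IAO basis, at B3LYP-D3(BJ)/def2-SVP. The group stands on C7. The bonds to ask about are therefore O8-C7 and N9-C4. How far has each of them come? At the transition state of the (trimethylsilyl)methyl member, O8-C7 is further along than N9-C4, and at the transition state of the 4-cyanophenyl member, O8-C7 is further along than N9-C4. Where on the path do these saddle points stand? The transition state is early in both members. Across the reacting atoms, the two members are about the same in the mean share of their change in bond order that the two forming and breaking bonds have made, the charge on O8, the charge on C4 and the synchronicity, all at the transition state. And N9, the atom that receives the new bond? The charge on N9 at the transition state of the (trimethylsilyl)methyl member, -0.42 e, is more negative than that at the transition state of the 4-cyanophenyl member, -0.39 e.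

Where does each step end? The products are drawn as `C[Si](C)(C)C/[CH:7]=[CH:6]\[CH2:4][N:9]=[C:3]=[O:8]` and `N#Cc1ccc(/[CH:7]=[CH:6]\[CH2:4][N:9]=[C:3]=[O:8])cc1`, with the alkene now between C7 and C6 and the isocyanate on C4. The reaction energy in electronic energy between the minima at the two ends of the path at ωB97M-V/def2-TZVP//B3LYP-D3(BJ)/def2-SVP in the gas phase for the 4-cyanophenyl member, -28.1 kcal/mol, is lower than that for the (trimethylsilyl)methyl member, -25.8 kcal/mol.

One check remains: does the barrier depend on the functional used for the geometries? There the calculation has a 10.9 kcal/mol barrier in electronic energy above the minimum at the reactant end of the path at B3LYP-D3(BJ)/def2-SVP in the gas phase for the (trimethylsilyl)methyl member. Beside it stands an 11.1 kcal/mol barrier in electronic energy above the minimum at the reactant end of the path at B3LYP-D3(BJ)/def2-SVP in the gas phase for the 4-cyanophenyl member.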